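In `CN(C)C(=O)[C:3](=[CH2:4])[CH2:1][N:5]=[N+:8]=[N-:9]>>CN(C)C(=O)[C:3]([CH2:4][N:9]=[N+:8]=[N-:5])=[CH2:1]` the bond to be made is N9-C4 and the bond to be broken is N5-C1. The step drawn here, read from left to right, is a [3,3]-sigmatropic shift of an allylic azide (Winstein rearrangement). The molecules on the two sides of this step are the same, though atoms have changed places: the step is degenerate. The reactant is built on a three-carbon unit with the dimethylamide group on its middle atom: C3 bears the carbonyl carbon of that group, a double bond to the methylene end C4 and a single bond to the methylene carbon C1. C1 carries the azide group through N5. In that group N5 is the nitrogen bonded to carbon, N8 is the central nitrogen with the formal positive charge, and N9 is the terminal nitrogen with the formal negative charge. A chain of six atoms runs from N9 through N8, N5, C1 and C3 to C4, and the new bond joins its two ends. In the product C4 is the methylene carbon that bears the azide group, through N9. C1-C3 rises to a double bond and C3-C4 drops to a single bond, which leaves C1 as the methylene end. N5 is now the terminal nitrogen and has the formal negative charge. Gas phase, electronic energies, barriers from the reactant at its lowest located minimum; the geometries come from B3LYP-D3(BJ)/def2-SVP. At B3LYP-D3(BJ)/def2-SVP this step's barrier is 27.0 kcal/mol, at B3LYP-D3(BJ)/def2-TZVP 25.0 kcal/mol: a move by -2.0 kcal/mol. The median move among 141 steps of its class computed alike is -2.2 kcal/mol; the middle eight tenths reach from -2.7 kcal/mol to -1.6 kcal/mol: this step lies inside that span. A next step of this class computed alike: its barrier at B3LYP-D3(BJ)/def2-SVP plus the class's median, give or take 0.6 kcal/mol, is what to expect at B3LYP-D3(BJ)/def2-TZVP: it held in eight of ten or more of these steps. The bare distance between this step's two barriers is 2.0 kcal/mol; counting the median in, the sum is 24.8 kcal/mol, the distance 0.2 kcal/mol: within the allowance. This step is one of the 141 steps counted.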